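`C[C:3](=[CH2:7])[CH2:6][O:2][S@:8](C)=O>>C[C:3]([CH2:7][S@@:8](C)(=O)=[O:2])=[CH2:6]`

`C[Si](C)(C)[C:3](=[CH2:7])[CH2:6][O:2][S@@:8](C)=O>>C[Si](C)(C)[C:3]([CH2:7][S@:8](C)(=O)=[O:2])=[CH2:6]`

Read from left to right, both reactions drawn here are of one class: each is a [2,3] rearrangement of an allyl sulfinate to an allyl sulfone.

Both reactions involve the same five reacting atoms. An allyl chain of C6, C3 and C7 has its double bond between C3 and C7. C6 carries O2, which is bonded to sulfur S8; S8 also holds a methyl group and a second oxygen, doubly bonded, and neither of those two takes part. The bond C7-S8 forms, joining the terminal alkene carbon to sulfur, and C6-O2 breaks. C7-C3 drops to a single bond, C3-C6 rises to a double bond, and O2-S8 rises to a double bond. At the transition state, C7, C3, C6, O2 and S8 form a ring of five atoms. The one change sits on C3: the methyl member has a methyl group there, and the trimethylsilyl member has a trimethylsilyl group, attached through silicon. That group is therefore bonded directly to a reacting atom, one that stands next to both C6 and C7, and its own bond to C3 stays intact. Each product is an allyl sulfone: S8 holds C7, its methyl group and two doubly bonded oxygens, and C6 has become the methylene end of the alkene.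

Every barrier below is computed at B3LYP-D3(BJ)/def2-SVP in the gas phase; no structure is optimised anew for the other kind of energy: geometries and harmonic frequencies are those of B3LYP-D3(BJ)/def2-SVP; at 1.0 kcal/mol or less a gap counts as too close to call; either member's barrier starts from the reactant at its lowest located minimum; for the free energies every molecule counts as an ideal gas at 1 atm and 298.15 K. The methyl member comes to a barrier of 37.4 kcal/mol in electronic energy, the trimethylsilyl member to one of 33.7 kcal/mol, a gap of 3.7 kcal/mol with the trimethylsilyl member as the lower. The barriers in free energy are 36.8 kcal/mol for the methyl member and 33.5 kcal/mol for the trimethylsilyl member; the trimethylsilyl member's is the lower by 3.3 kcal/mol. From electronic energy to free energy the methyl member's barrier moves by -0.6 kcal/mol and the trimethylsilyl member's by -0.2 kcal/mol; the trimethylsilyl member's barrier less the methyl member's makes a gap of -3.7 kcal/mol before the change and of -3.3 kcal/mol after, a move of 0.4 kcal/mol. Across 97 counted pairs of 65 reactions in this class, a barrier's move has a median size of 0.5 kcal/mol, a gap's move one of 0.7 kcal/mol, and eight of ten gaps move by no more than 1.4 kcal/mol; where the gap is called in electronic energy, in 66 pairs, the order holds in free energy in 44, turns in none and is too close to call in 22; the count holds this pair too. For a further pair of this class, the gap in electronic energy stands for the gap in free energy, give or take 1.4 kcal/mol in eight cases of ten; a single barrier moves no further here than a gap: 0.5 kcal/mol in the median against 0.7 kcal/mol; the 1.4 kcal/mol comes from the spread of the gaps' moves and holds nothing of the error of the harmonic treatment. This pair's own move of the gap, 0.4 kcal/mol, lies within the 1.4 kcal/mol of eight in ten; the pair's order holds: the trimethylsilyl member has the lower barrier in electronic energy and in free energy.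

How often such an estimate holds was counted on some computed cases of the class; for further cases it may hold less often.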